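`C[SiH:9](C)[CH2:4][CH:1]=[O:3]>>C[SiH:9](C)[O:3][CH:1]=[CH2:4]`

`C[SiH:9](C)[CH2:4][C:1](C1CCCC1)=[O:3]>>C[SiH:9](C)[O:3][C:1](C1CCCC1)=[CH2:4]`

As drawn, from left to right, either reaction is a 1,3-shift of a silyl group from carbon to oxygen.

The single change sits on C1: a hydrogen in the hydrogen member, a cyclopentyl group in the cyclopentyl member. That group is a saturated ring of five carbons, attached through one ring carbon. The hydrogen member's reactant is an aldehyde: Si9 carries two methyl groups and a hydrogen and is bonded to the methylene carbon C4, C4 is bonded to C1, and C1 is double-bonded to O3. The cyclopentyl member's reactant is a ketone with the same silicon-bearing chain. For both members, Si9-O3 forms and Si9-C4 breaks. C4-C1 rises to a double bond, and C1-O3 drops to a single bond. Note on position: C1 belongs to neither the forming nor the breaking bond, and it is bonded directly to C4 and to O3. The varied group is therefore on the middle atom of that chain, next to the two atoms that swap their bonds to Si9. Products: the hydrogen member gives a silyl enol ether, with Si9 on O3 and C4 as a terminal methylene double-bonded to C1; the cyclopentyl member gives the same kind of silyl enol ether, its cyclopentyl group still on C1.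

Each structure is the one optimised in the gas phase, and the solvent model is laid on it by a single point; all barriers here are electronic energies from one level, B3LYP-D3(BJ)/def2-SVP; either member's barrier starts from the reactant at its lowest located minimum; gaps of 1.0 kcal/mol or less are left uncalled.

In the gas phase the barrier is 35.0 kcal/mol for the hydrogen member and 33.7 kcal/mol for the cyclopentyl member, a gap of 1.3 kcal/mol with the cyclopentyl member as the lower.

For the hydrogen member the barrier in a conductor-like polarizable continuum model of acetonitrile is 36.0 kcal/mol, for the cyclopentyl member it is 34.8 kcal/mol: the two lie 1.2 kcal/mol apart, and the cyclopentyl member has the lower barrier.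

Between the gas phase and the conductor-like model of acetonitrile the two barriers move by +1.0 kcal/mol (the hydrogen member) and +1.1 kcal/mol (the cyclopentyl member); the gap, the cyclopentyl member's barrier less the hydrogen member's, goes from -1.3 kcal/mol to -1.2 kcal/mol: a move of 0.1 kcal/mol.

Across 196 counted pairs of 185 reactions in this class, by size, the median move is 0.8 kcal/mol for a barrier and 0.5 kcal/mol for a gap, and eight gaps of ten move by 0.9 kcal/mol or less; the order that is called in the gas phase, in 127 pairs, stands in the conductor-like model of acetonitrile in 114, is turned round in none and is too close to call in 13; this pair is among those counted.

As for a further pair of this class, the gap in the gas phase carries over to the conductor-like model of acetonitrile as it is, within 0.9 kcal/mol in eight cases of ten; the barriers themselves move somewhat further: 0.8 kcal/mol in the median against 0.5 kcal/mol, less than twice as far; none of these numbers says how accurate the continuum model is.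

This pair's gap moves by 0.1 kcal/mol, within the 0.9 kcal/mol that eight of ten keep; the pair's order holds: the cyclopentyl member has the lower barrier in the gas phase and in the conductor-like model of acetonitrile.

How often such an estimate holds was counted on some computed cases of the class; for further cases it may hold less often.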